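I start with what the forecaster could see. It had the two drawn structures, the list of bonds that change, the method and the medium. It had no number from the calculation.

The reactant is `C[N:2](N)[C:9](=O)[N:8]=[C:3](N)N`. The product is `C[N:2](N)[C:3](N)(N)[N:8]=[C:9]=O`. I read the change off the drawing. N2 carries a methyl group and an amino group. The N2-C3 bond forms. The N2-C9 bond breaks. C3-N8 drops to a single bond. C9-N8 rises to a double bond. The atoms N2, C9, N8 and C3 close a ring of four atoms at the saddle point. C3 bears two amino groups throughout.

Now the forecast. The forecaster reasoned that the two amino groups on C3 push electron density toward that carbon. It reasoned that attack by N2 should therefore be sluggish. The new bond would have to be fairly well formed before it pays anything back. The forecaster judged the methyl and amino groups on N2 to make it a decent nucleophile. It thought the carbonyl oxygen would readily take up the electrons released at C9. The forecaster argued that a delocalized framework would be traded for an unconjugated one. The forecaster concluded that the saddle point should lie toward the product side, with the new bond expected rather short and the breaking bond expected already long. The forecaster thought a four-membered shift of a heteroatom would be costly in itself, and it reasoned that the unfavourable energy balance would add to the cost.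

Now I go through the geometry. For the new bond the calculation gives N2-C3 at 1.85 Å at the transition state. On that length, the forecast of 1.85 Å for N2-C3 was exactly right, which counts as a hit. Next the bond that lets go. The calculation gives N2-C9 at 1.58 Å. On that length, the forecast of 1.80 Å for N2-C9 was 0.22 Å too long.

How far have the bonds come? I fix the terms: by bond order is meant the Wiberg bond order in the IAO basis, by charge the IAO charge, at B3LYP-D3(BJ)/def2-SVP. The calculation finds that N2-C3 has made 50% of its change in bond order at the transition state. It also finds that N2-C9 has made 31% of its change in bond order. Across the pair, the two forming and breaking bonds have made 40% of their change in bond order on average. On the position of the saddle point, the blind forecast that the transition state would be late does not hold: this is a central transition state.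

The motion at the saddle point is next. The calculation gives a single imaginary frequency of 200i cm-1. Within that mode, of the stretching of the two forming and breaking bonds in the imaginary mode, N2-C3 makes up 91%.

The energy remains. The convention comes in here: barriers are counted from the minimum at the reactant end of the path; unless something else is named they are given in electronic energy, in the gas phase, at M06-2X/def2-TZVP//B3LYP-D3(BJ)/def2-SVP. The calculation gives a barrier in electronic energy above the minimum at the reactant end of the path at M06-2X/def2-TZVP//B3LYP-D3(BJ)/def2-SVP in the gas phase that comes to 30.7 kcal/mol. On the barrier, the blind forecast of 43.0 kcal/mol for the barrier in electronic energy above the minimum at the reactant end of the path at M06-2X/def2-TZVP//B3LYP-D3(BJ)/def2-SVP in the gas phase was 12.3 kcal/mol too high.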